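Reading `CC(C)c1ccc(/[C:5](=[N:8]\C)[N:2]=[N+:7]=[N-:3])cc1>>CC(C)c1ccc(-[c:5]2[n:8](C)[n:3][n:7][n:2]2)cc1` for bonds to make and break: N8-N3 has to be made, and the list of bonds to break stays empty. As drawn, from left to right, this step is an azide-tetrazole ring closure.

Start with the reactant, `C/[N:8]=[C:5](/[N:2]=[N+:7]=[N-:3])c1ccc(C(C)C)cc1`. C5 is the hub of the open chain. It carries a para-isopropylphenyl ring, a double bond to N8 and a single bond to N2. N8 has one further neighbour, its methyl group. N2 begins the azide group, the three-nitrogen chain N2, N7, N3, drawn with cumulated double bonds. The formal plus charge sits on the middle atom N7 and the formal minus charge on the terminal atom N3. Walking along the backbone gives N8, C5, N2, N7, N3: five atoms, with N8 at one end and the negatively charged N3 at the other. The new bond N8-N3 joins these two ends.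

The product, `CC(C)c1ccc(-[c:5]2[n:2][n:7][n:3][n:8]2C)cc1`, has a new five-membered ring of one carbon and four nitrogens, a tetrazole, with the para-isopropylphenyl ring attached at its carbon. The formal charges of the azide group are absent from this drawing. Written with localised double bonds, C5-N2 rises to a double bond, and N8-C5 and N2-N7 each drop to a single bond. N3 now bears N7 and N8. N8 now bears three neighbours: C5, N3 and its methyl group.

Counted from the reactant at its lowest located minimum: electronic energies, gas phase, geometries from B3LYP-D3(BJ)/def2-SVP throughout. The barrier of this step: 16.7 kcal/mol at M06-2X/def2-TZVP; 13.8 kcal/mol at ωB97M-V/def2-TZVP; the move, -2.9 kcal/mol. The moves of 430 steps computed alike in its class have the median -3.4 kcal/mol; between -3.6 kcal/mol and -2.9 kcal/mol fall eight of ten moves: this step lies at the upper edge of that span. The barrier at ωB97M-V/def2-TZVP of a next step computed alike is estimated by its barrier at M06-2X/def2-TZVP with the class's median added, give or take 0.5 kcal/mol: no fewer than eight of ten counted steps lay within the allowance. With nothing added this step's barriers at M06-2X/def2-TZVP and at ωB97M-V/def2-TZVP lie 2.9 kcal/mol apart; after the median is added the sum, 13.3 kcal/mol, stands 0.5 kcal/mol away, within the allowance. This step is itself among the 430 steps counted.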